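On seeing `C=C(OC)/C(C)=C/C` beside `C=C=C(C)C(C)OC`, the forecaster thought of a methoxy group handed from one end of a three-carbon array to the other. The forecaster pictured the oxygen bridging both carbon ends at the saddle point. It reasoned that the carbon array would carry positive character there and that the methoxy fragment would carry negative character. The forecaster argued that a shift of this kind should be orbitally disfavoured and that it should be forced toward a tight arrangement like an ion pair. The methyl groups on the carbon array were expected to stabilise the positive character. The forecaster reasoned that breaking a carbon-oxygen bond to an unsaturated carbon would be costly with nothing around the molecule to stabilise separated charge, so it expected a barrier to suit. The forecaster judged the product, with its cumulated double bonds, to be the poorer side in energy, so the saddle point should lean toward the product. Both carbon-oxygen distances were expected to be stretched, and the breaking bond was expected to be the longer of the two.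

The drawn structures fix the bookkeeping. In the labelled reaction `C=[C:5]([O:6]C)/[C:1](C)=[CH:9]/C>>C=[C:5]=[C:1](C)[CH:9](C)[O:6]C` the oxygen O6 sits on C5 in the reactant and on C9 in the product. C5-O6 breaks and C9-O6 forms. C1-C9 drops to a single bond, and C5-C1 rises to a double bond. The reacting atoms C5, C1, C9 and O6 make a ring of four atoms at the transition state.

The geometry comes next. At the saddle point the calculation places C9-O6 at 2.04 Å and C5-O6 at 1.98 Å at the transition state. The forecast that the breaking bond would be the longer of the two does not hold. A convention is needed for what lies behind these distances: by bond order is meant the Wiberg bond order in the IAO basis, by charge the IAO charge, at B3LYP-D3(BJ)/def2-SVP on the data set's geometries. The two bonds to oxygen show a bond order of 0.44 for C9-O6 at the transition state and a bond order of 0.42 for C5-O6. The carbon array shows a bond order of 1.30 for C1-C9 and a bond order of 1.46 for C5-C1. On the share of change in each bond to oxygen: C9-O6 has made 45% of its change in bond order, and C5-O6 has made 58% of its change in bond order. For the pair as a whole, the two forming and breaking bonds have made 52% of their change in bond order on average. The question of charge separation is addressed by the calculation with a charge of -0.46 e on O6, beside a charge of 0.18 e on C5 and a charge of 0.06 e on C9.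

The energies need their own convention: what follows is electronic energy at B3LYP-D3/TZVP in the gas phase wherever nothing else is named, with each barrier counted from the reactant as the data set optimised it on its own. The saddle point and the energies, at B3LYP-D3/TZVP, come from the RGD1 data set, which assigned the saddle point to this reaction with a trained classifier and reports no path followed from it at a DFT level; ours, on the data set's geometries, are the bond orders and charges, at B3LYP-D3(BJ)/def2-SVP. For the forward direction the calculation gives a 76.5 kcal/mol barrier in electronic energy at B3LYP-D3/TZVP in the gas phase (above the reactant as the data set optimised it on its own). Between the two sides it gives a reaction energy in electronic energy at B3LYP-D3/TZVP in the gas phase (between the molecules of the two sides, each as the data set optimised it on its own) that comes to 14.9 kcal/mol. For the way back it gives a reverse barrier of 61.7 kcal/mol in electronic energy at B3LYP-D3/TZVP in the gas phase (above the product as the data set optimised it on its own).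

The verdicts can now be taken item by item. On the forming bond: the blind forecast of 2.05 Å for C9-O6 at the transition state is 0.01 Å longer than the calculated value and counts as a hit. On the breaking bond: the forecast of 2.15 Å for C5-O6 is 0.17 Å longer than the calculated value. On the position of the saddle point: the blind forecast that the transition state would be late does not hold: this is a central transition state. On the height of the barrier: the blind forecast of 46.0 kcal/mol for the barrier in electronic energy at B3LYP-D3/TZVP in the gas phase (above the reactant as the data set optimised it on its own) lies 30.5 kcal/mol under the calculated value.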